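`CCC(=O)[C:10]1=[C:3](C)[N:2](C)[C:9](=[O:4])[C:6]1=[O:7]`

Let us start with what you can read off the drawing. The reactant is a five-membered ring. Walk around it and you meet N2, C3, C10, C6 and C9. N2 carries a methyl group, C3 carries a methyl group, and C10 carries a propanoyl group. C6 and C9 are neighbouring carbonyl carbons, with O7 on C6 and O4 on C9. Here is the step as drawn: `CCC(=O)[C:10]1=[C:3](C)[N:2](C)[C:9](=[O:4])[C:6]1=[O:7]>>CCC(=O)[C:10](/[C:3](C)=[N:2]/C)=[C:6]=[O:7].[C-:9]#[O+:4]`. The step drawn here, read from left to right, is a loss of carbon monoxide from a pyrrole-2,3-dione to an imidoylketene.

Which bonds have to go? C9 leaves with O4 as carbon monoxide, so N2-C9 and C9-C6 break. Compare the two sides of the drawing and you also see that N2-C3 rises to a double bond, C10-C3 drops to a single bond, C6-C10 rises to a double bond and C9-O4 rises to a triple bond.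

What might you expect from the structures alone? Take a forecaster's reading. The forecaster reasoned that C9-C6 was the weak link between two carbonyl carbons. The forecaster judged N2-C9 to be the stronger bond, an amide bond with lone-pair donation from nitrogen into the C9 carbonyl. C9-C6 should therefore lengthen first, and N2-C9 should follow well after the saddle point. The path would then run in two stages through a single transition state. That transition state should be central. The forecaster reasoned that the conjugation of the ring had to be broken and that a ketene had to form, which it mistakenly took to be unstabilised: this ketene, though reactive, is conjugated with the propanoyl and imidoyl groups on C10. It expected a barrier under that of a simple bond homolysis.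

Now you can turn to the calculation. The level is B3LYP-D3(BJ)/def2-SVP in the gas phase and the energies are given in electronic energy, unless something else is named; a barrier is counted from the minimum at the reactant end of the path. Bond orders are Wiberg bond orders in the IAO basis and charges are IAO charges.

Put your finger on N2-C9 and C9-C6. At 1% of the stretch of the path in which the bonds change the electronic energy at B3LYP-D3(BJ)/def2-SVP in the gas phase is 10.3 kcal/mol above the minimum at the reactant end of the path, with N2-C9 at 1.42 Å (bond order 1.05), C9-C6 at 1.70 Å (0.79).

Do the two breaking bonds change together or one after the other? N2-C9 is half changed at 39% of the stretch of the path in which the bonds change, and C9-C6 is half changed at 41% of that stretch. The blind forecast that C9-C6 would change before N2-C9 along the path stays open: the calculation does not settle it. Now the shape of the path: the forecast that the path would run in two stages does not hold: along the path the bonds change in one stage.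

Where does the transition state lie? The transition state lies at 62% of the stretch of the path in which the bonds change. The blind forecast that the transition state would be central does not hold: judged by how far the bond changes have come at the transition state, 78% on average (under 40% early, over 60% late), the transition state is late; the per cent of the stretch says where it lies on the way, which is another measure.

How high is the climb? The calculation gives a 46.1 kcal/mol barrier in electronic energy above the minimum at the reactant end of the path at ωB97M-V/def2-TZVP//B3LYP-D3(BJ)/def2-SVP in the gas phase. Beside it stands a 50.5 kcal/mol barrier in electronic energy above the minimum at the reactant end of the path at B3LYP-D3(BJ)/def2-SVP in the gas phase. The blind forecast of 33.0 kcal/mol for the barrier in electronic energy above the minimum at the reactant end of the path at B3LYP-D3(BJ)/def2-SVP in the gas phase lies 17.5 kcal/mol under the calculated value.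

Now return to N2-C9 and C9-C6 on the far side of the saddle point. At 76% of the stretch of the path in which the bonds change the electronic energy at B3LYP-D3(BJ)/def2-SVP in the gas phase is 49.6 kcal/mol above the minimum at the reactant end of the path, with N2-C9 at 2.30 Å (bond order 0.19), C9-C6 at 2.54 Å (0.09). At 76% of that stretch the path is not yet at its end: the energy there lies 8.5 kcal/mol above the minimum at the product end of the path. The calculation finds a reaction energy in electronic energy between the minima at the two ends of the path at B3LYP-D3(BJ)/def2-SVP in the gas phase that comes to 41.1 kcal/mol. This step's reaction energy is better taken from ωB97M-V/def2-TZVP, which on the same geometries gives +31.6 kcal/mol.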